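Notes to self, reading the groups off the drawing: `N#CC[N+:9](=[CH2:1])[CH-:7]/[CH:4]=[CH:6]\[CH3:2]>>N#CC[N:9]([CH3:1])/[CH:7]=[CH:4]\[CH:6]=[CH2:2]`. On the left, N9 carries a formal plus charge and three carbons: C1, a methylene end double-bonded to it; a methylene bearing the cyano group; and C7, which has one hydrogen and a formal minus charge. C7 is joined to C4, C4 is double-bonded to C6, and C6 carries the methyl carbon C2, which holds H2. As drawn, from left to right, this step is a [1,6] shift of hydrogen from a methyl group, cis to the dipole on the far carbon of the vinyl group, to the methylene end of a vinyl azomethine ylide, giving an N-methyl-1-aminodiene. The product has no formal charges, and N9 is a neutral amine nitrogen. H2 passes from C2 to C1: the H2-C1 bond forms and the H2-C2 bond breaks. N9-C1 drops to a single bond, and C1 is now a methyl carbon. C2-C6 rises to a double bond, and C2 is a methylene end on the right. C4-C7 rises to a double bond, and C6-C4 drops to a single bond. The diene runs C7, C4, C6, C2, with N9 on C7. The two levels differ in how the energy is computed, not in the structures: the geometries are those of B3LYP-D3(BJ)/def2-SVP; a reaction energy is the difference between the reactant and the product, each at its lowest located minimum; electronic energies in the gas phase are used throughout. The reaction energy of this step is -27.9 kcal/mol at M06-2X/def2-TZVP, -29.5 kcal/mol at ωB97M-V/def2-TZVP: the reaction energy shifts by -1.6 kcal/mol. Within the class, over 127 counted steps, the median shift is -1.7 kcal/mol, with eight of ten between -2.6 kcal/mol and -1.0 kcal/mol; this step is among those counted and lies inside that span. On a further step of the class, take 1.7 kcal/mol off the value at M06-2X/def2-TZVP, and the result estimates that step's reaction energy at ωB97M-V/def2-TZVP, with a margin of 0.9 kcal/mol, as far as that span reaches from the median; what the margin covers is the shift's spread among the counted steps, not the error of either level; the margin, 0.9 kcal/mol, is more than half of the median's 1.7 kcal/mol: the rule tells which way the reaction energy shifts rather than by how much. For this step the rule yields -27.9 kcal/mol less 1.7 kcal/mol, that is -29.6 kcal/mol; at ωB97M-V/def2-TZVP the calculation gives -29.5 kcal/mol; the two values lie 0.1 kcal/mol apart, inside the margin; if the 1.7 kcal/mol is left out, the gap comes to 1.6 kcal/mol.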